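You ask: what does "the barrier" of this step mean, and how high is it?

Start with the drawing: `C[C:5](=[O:9])[SiH2:3]c1cccc(Cl)c1>>C[C:5][O:9][SiH2:3]c1cccc(Cl)c1`. On the left, C5 carries a methyl group, a double bond to O9 and a bond to Si3. Si3 bears two hydrogens and a benzene ring with a chlorine meta to silicon. On the right, C5 holds only its methyl group and O9, and O9 links C5 to Si3. So Si3-O9 forms, Si3-C5 breaks, and C5-O9 drops to a single bond. As drawn, from left to right, this step is a 1,2-shift of silicon from carbon to oxygen in an acylsilane.

What would one reason from the structures alone? The forecaster reasoned that the silicon-oxygen bond was the stronger of the two silicon bonds and would help. It argued that losing the carbon-oxygen double bond and making a carbene at C5 would cost more. The forecaster thought that an oxygen lone pair should ease the carbene, but the product should still sit above the acylsilane. From the structures one would expect a clearly uphill step. The forecaster expected the saddle point to lie above the product, since silicon would have to pass through a tight three-centre arrangement.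

Now for numbers, and they need a convention. Energies are given in electronic energy at ωB97M-V/def2-TZVP//B3LYP-D3(BJ)/def2-SVP in the gas phase, unless something else is named, and a barrier is counted from the reactant at its lowest located minimum. One saddle point can be quoted as several numbers, all correct, and we take them in turn. Our reference value is a 27.1 kcal/mol barrier in electronic energy above the reactant at its lowest located minimum at ωB97M-V/def2-TZVP//B3LYP-D3(BJ)/def2-SVP in the gas phase. The blind forecast of 31.0 kcal/mol for the barrier in electronic energy above the reactant at its lowest located minimum at ωB97M-V/def2-TZVP//B3LYP-D3(BJ)/def2-SVP in the gas phase came out 3.9 kcal/mol too high.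

Hold the geometries fixed and let the energy method vary, and the one saddle point takes on several values: the barrier in electronic energy above the reactant at its lowest located minimum in the gas phase, always with the saddle point and the minima on both sides as optimised at B3LYP-D3(BJ)/def2-SVP, comes to 34.9 kcal/mol at B3LYP-D3(BJ)/def2-SVP, 32.1 kcal/mol at B3LYP/6-31G(d), 34.6 kcal/mol at ωB97X-D/6-311+G(d,p), 34.7 kcal/mol at ωB97X-D/def2-SVP and 27.1 kcal/mol at ωB97M-V/def2-TZVP. It helps to read these against the level that produced the geometries. Take the first comparison. Set against B3LYP-D3(BJ)/def2-SVP, B3LYP/6-31G(d)//B3LYP-D3(BJ)/def2-SVP lowers the barrier, counted from the reactant at its lowest located minimum, by 2.8 kcal/mol, both in electronic energy in the gas phase. Next comes the second pair: set against B3LYP-D3(BJ)/def2-SVP, ωB97X-D/6-311+G(d,p)//B3LYP-D3(BJ)/def2-SVP moves the barrier, counted from the reactant at its lowest located minimum, by 0.3 kcal/mol, which counts as about the same, both in electronic energy in the gas phase. The third pair stands beside it: set against B3LYP-D3(BJ)/def2-SVP, ωB97X-D/def2-SVP//B3LYP-D3(BJ)/def2-SVP moves the barrier, counted from the reactant at its lowest located minimum, by 0.2 kcal/mol, which counts as about the same, both in electronic energy in the gas phase.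

Last, where does the step lead? The step carries a 25.9 kcal/mol reaction energy in electronic energy between the minima at the two ends of the path at ωB97M-V/def2-TZVP//B3LYP-D3(BJ)/def2-SVP in the gas phase. The calculation also gives a 32.1 kcal/mol reaction energy in electronic energy between the minima at the two ends of the path at B3LYP-D3(BJ)/def2-SVP in the gas phase. The step also shows a 26.1 kcal/mol reaction energy in electronic energy between the separate, relaxed molecules of the two sides at ωB97M-V/def2-TZVP//B3LYP-D3(BJ)/def2-SVP in the gas phase. The blind forecast of 22.0 kcal/mol for the reaction energy in electronic energy between the separate, relaxed molecules of the two sides at ωB97M-V/def2-TZVP//B3LYP-D3(BJ)/def2-SVP in the gas phase came out 4.1 kcal/mol too low.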